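In `CN(C)[c:6]1nc[cH:3][n:9][n:8]1`, C6 carries a dimethylamino group and C3 carries a hydrogen. In `FC(F)(F)C[C:4]#[CH:5]`, C4 carries a methylene group bearing a trifluoromethyl group, and C5 carries a hydrogen. The step is drawn as `CN(C)[c:6]1nc[cH:3][n:9][n:8]1.FC(F)(F)C[C:4]#[CH:5]>>CN(C)[c:6]1nc[cH:3][cH:5][c:4]1CC(F)(F)F.[N:9]#[N:8]`. The step drawn here, read from left to right, is a Diels-Alder reaction of a triazine or pyridazine with an alkyne in which dinitrogen leaves in the same kinetic step. From the saddle point the path followed at this level leads down to the aromatic ring and dinitrogen and passes the bicyclic adduct's geometry without stopping at a minimum.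

What is the ring on the left? It has six atoms, three of them nitrogen, and two of these nitrogens are neighbours. Those neighbours are N8 and N9: N8 is bound to C6 and N9 to C3. The third nitrogen is bound to C6 and to an unlabelled ring carbon, and that carbon is bound to C3.

What is its partner? The other molecule on the left is a terminal alkyne, with a triple bond between C4 and C5.

What stands on the right? There are two molecules. One is `CN(C)[c:6]1nc[cH:3][cH:5][c:4]1CC(F)(F)F`, with a six-membered ring that contains a single nitrogen. In this ring C6, C4, C5 and C3 form an unbroken row, and the unlabelled carbon and the nitrogen of the old ring close it. The other is `[N:9]#[N:8]`, dinitrogen, in which N8 and N9 are joined by a triple bond.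

Which bonds are new, and which are gone? C6-C4 forms and C3-C5 forms. C6-N8 breaks and N9-C3 breaks.

Which atoms do the new bonds join? C6-C4 joins the carbon with the dimethylamino group to the carbon with the methylene group. C3-C5 joins the two carbons that carry hydrogen.

Both levels are run on one set of geometries, from B3LYP-D3(BJ)/def2-SVP; each reaction energy is taken between the separate, relaxed molecules of the two sides; all energies are electronic energies in the gas phase. For this step the calculation gives a reaction energy of -84.3 kcal/mol at B3LYP/def2-SVP and of -89.1 kcal/mol at B3LYP-D3(BJ)/def2-SVP; that is a shift of -4.8 kcal/mol. Among the 296 steps counted for this class, the median shift is -4.1 kcal/mol, with eight of ten between -5.8 kcal/mol and -3.1 kcal/mol; among those counted, this step lies inside that span. Given a further step of the class, the class's rule gives that step's reaction energy at B3LYP-D3(BJ)/def2-SVP as the one at B3LYP/def2-SVP less 4.1 kcal/mol, give or take 1.7 kcal/mol, that span's farthest reach from its median; the margin is on the shift between the two levels alone, not on how accurate either level is. For this step the rule yields -84.3 kcal/mol less 4.1 kcal/mol, that is -88.4 kcal/mol, against -89.1 kcal/mol at B3LYP-D3(BJ)/def2-SVP; the two values lie 0.7 kcal/mol apart, inside the margin; the rule aside, 4.8 kcal/mol separates the value at B3LYP/def2-SVP from the value at B3LYP-D3(BJ)/def2-SVP.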